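In `CCC[C:4]#[N+:9][N-:1][C:3](c1ccccc1)=[O:5]>>CCC[c:4]1[n:9][n:1][c:3](-c2ccccc2)[o:5]1` one bond has to be made, C4-O5, and the drawing marks none as broken outright. The reactant is a nitrile imine, with a chain of three atoms, C4, N9 and N1, at its centre. C4 and N9 are joined by a triple bond, N9 carries a formal positive charge and N1 a formal negative charge. C4, the nitrile carbon, bears a propyl group. N1, the end nitrogen, is bonded to C3, the carbonyl carbon of a benzoyl group; C3 bears a phenyl group and is doubly bonded to O5. The step has one reactant and one product, made of the same atoms. C4-O5 forms between the carbonyl oxygen and the nitrile carbon and closes a five-membered ring of C4, N9, N1, C3 and O5, in which O5 is bonded to both carbons. With the product written in alternating single and double bonds, C4-N9 drops to a double bond, C3-O5 drops to a single bond and N1-C3 rises to a double bond, and the formal charges on N9 and N1 are gone. A card (the numbers of one class's reactions, counted together) of this reaction's class rests on 30 reactions that we have computed ourselves; each is, as drawn, a ring closure of an N-acyl nitrile imine to a 1,3,4-oxadiazole; these reactions all start from a nitrile imine whose nitrile carbon bears a carbon group and whose end nitrogen bears an acyl group, an alkoxycarbonyl group or a carbonyl group with a group bound through sulfur. Measured from the minimum at the reactant end of the path, every barrier here is an electronic energy at ωB97M-V/def2-TZVP//B3LYP-D3(BJ)/def2-SVP in the gas phase. From 4.3 kcal/mol to 5.7 kcal/mol run the middle eight tenths of the card's barriers; the median of all is 4.9 kcal/mol. With each member left out in turn, the median of the others misses its barrier by 0.6 kcal/mol on the mean and comes within two kcal/mol for 93% of them. The other members' median gives this reaction 4.9 kcal/mol. This reaction's own calculation finds a barrier of 5.7 kcal/mol. Of the card's barriers eight in ten fill a range, and this one lies at its upper edge, within 0.1 kcal/mol of that end. By 0.8 kcal/mol the estimate is too low: a miss larger than the card's mean error, 0.6 kcal/mol. At the saddle point, the card has C4-O5 between 2.26 Å and 2.33 Å in eight of ten reactions and estimates 2.32 Å; calculated: 2.32 Å.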